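`COC(=O)[C:5]1=[CH:4][CH:7]=[CH:2]C1.CCC[CH:6]=[O:8]`

Notes to self, read the structures first. The five-membered ring has two double bonds, C4-C5 and C2-C7, and the ester group sits directly on C5. C2, at the other end of that diene, carries only hydrogen, and a methylene group links it back to C5. In the aldehyde, the propyl group sits on C6, and O8 is double-bonded to C6.

The step as drawn: `COC(=O)[C:5]1=[CH:4][CH:7]=[CH:2]C1.CCC[CH:6]=[O:8]>>CCC[C@@H:6]1[C@H:2]2C[C@:5](C(=O)OC)([CH:4]=[CH:7]2)[O:8]1`

As drawn, from left to right, this step is a hetero-Diels-Alder reaction of a diene with a heterodienophile.

Two bonds form, C2-C6 and C5-O8. C6-O8 drops to a single bond, C2-C7 and C4-C5 drop to single bonds, and C7-C4 rises to a double bond. The transition state is the endo one, with propyl as the reference group, and the reacting atoms form a ring of six atoms.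

The forecaster reasoned that the carbonyl pi bond was strong. It argued that the orbital match would be poor unless the diene were strongly electron-rich. The forecaster reasoned that the ester made this diene electron-poor. The forecaster argued that the polarity was mismatched because O8 had to bond to the ester-bearing carbon C5. The barrier should therefore stand above that of cyclopentadiene with an alkene. For the energy of the step, the forecaster reasoned that two new sigma bonds and a new ring would be offset by three costs: the lost carbonyl pi bond, the lost conjugation of diene and ester, and the oxygen-bridged skeleton. The step would then be moderately downhill.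

Now the convention for my notes. The setting, unless another is named: electronic energy, ωB97M-V/def2-TZVP//B3LYP-D3(BJ)/def2-SVP, the gas phase, with a barrier measured from the separated molecules.

The calculation arrives at a 24.1 kcal/mol barrier above the separated molecules, in electronic energy at ωB97M-V/def2-TZVP//B3LYP-D3(BJ)/def2-SVP in the gas phase.

The blind forecast of 26.0 kcal/mol for the barrier in electronic energy above the separated molecules at ωB97M-V/def2-TZVP//B3LYP-D3(BJ)/def2-SVP in the gas phase turned out 1.9 kcal/mol too high, which counts as a hit.

Now walk through the kinds of energy. Zero-point energy comes first, with a 26.4 kcal/mol barrier above the separated molecules, in electronic energy with zero-point energy at ωB97M-V/def2-TZVP//B3LYP-D3(BJ)/def2-SVP in the gas phase. Enthalpy gives a 25.5 kcal/mol barrier above the separated molecules, in enthalpy at ωB97M-V/def2-TZVP//B3LYP-D3(BJ)/def2-SVP in the gas phase. The free energy brings a 40.0 kcal/mol barrier above the separated molecules, in free energy (harmonic, 1 atm) at ωB97M-V/def2-TZVP//B3LYP-D3(BJ)/def2-SVP in the gas phase. With Grimme's treatment of the low modes, the saddle point stands at a 40.7 kcal/mol barrier above the separated molecules, in free energy (low modes after Grimme, 1 atm) at ωB97M-V/def2-TZVP//B3LYP-D3(BJ)/def2-SVP in the gas phase.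

The standard state of a dissolved species is the fixed reference concentration at which its free energy is quoted, whereas a gas is quoted at a fixed pressure. On the molar footing, the harmonic treatment comes out at a 38.1 kcal/mol barrier above the separated molecules, in free energy (harmonic, 1 M) at ωB97M-V/def2-TZVP//B3LYP-D3(BJ)/def2-SVP in the gas phase. The low-mode version has a 38.8 kcal/mol barrier above the separated molecules, in free energy (low modes after Grimme, 1 M) at ωB97M-V/def2-TZVP//B3LYP-D3(BJ)/def2-SVP in the gas phase.

So far every count began at the separated molecules. The two partners also form a complex, and the count can begin there. That zero yields a 27.5 kcal/mol barrier above the complex of the two partners, in electronic energy at ωB97M-V/def2-TZVP//B3LYP-D3(BJ)/def2-SVP in the gas phase. The free energy from the same start shows a 32.3 kcal/mol barrier above the complex of the two partners, in free energy (harmonic, 1 atm) at ωB97M-V/def2-TZVP//B3LYP-D3(BJ)/def2-SVP in the gas phase. Grimme's low modes give a 30.9 kcal/mol barrier above the complex of the two partners, in free energy (low modes after Grimme, 1 atm) at ωB97M-V/def2-TZVP//B3LYP-D3(BJ)/def2-SVP in the gas phase.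

How far apart do the two zeros lie? Counted from the complex of the two partners the barrier in electronic energy at B3LYP-D3(BJ)/def2-SVP in the gas phase is 5.6 kcal/mol higher than counted from the separated molecules. One caution: in a basis of this size each partner borrows the other's basis functions once the two are close, which lowers the complex and the transition state by a few kcal/mol against the separated molecules (basis-set superposition).

Where does the step lead? The geometry level has a reaction energy that comes to 4.6 kcal/mol between the minima at the two ends of the path, in electronic energy at B3LYP-D3(BJ)/def2-SVP in the gas phase. The path ends with a reaction energy that comes to -1.5 kcal/mol between the minima at the two ends of the path, in electronic energy at ωB97M-V/def2-TZVP//B3LYP-D3(BJ)/def2-SVP in the gas phase. The full step has a reaction energy that comes to -6.2 kcal/mol between the separate, relaxed molecules of the two sides, in electronic energy at ωB97M-V/def2-TZVP//B3LYP-D3(BJ)/def2-SVP in the gas phase.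

The blind forecast of -13.0 kcal/mol for the reaction energy in electronic energy between the separate, relaxed molecules of the two sides at ωB97M-V/def2-TZVP//B3LYP-D3(BJ)/def2-SVP in the gas phase turned out 6.8 kcal/mol too low.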